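`CO[C:1]1=[C:11](C)[C@H:5]2[C:3](C)=[CH:6][C@@H:9]1[O:7][C:4]2=O>>CO[c:1]1[cH:9][cH:6][c:3](C)[cH:5][c:11]1C.O=[C:4]=[O:7]`

`CO[C:1]1=[C:11](C)[C@H:5]2[C:4](=O)[O:7][C@@H:9]1[CH:6]=[C:3]2C(F)(F)F>>O=[C:4]=[O:7].CO[c:1]1[cH:9][cH:6][c:3](C(F)(F)F)[cH:5][c:11]1C`

Read from left to right, both reactions drawn here are of one class: each is a retro-Diels-Alder loss of carbon dioxide from the bicyclic adduct of a 2-pyrone and an alkyne.

The methyl member and the trifluoromethyl member start from the same cage: a six-membered carbon ring spanned by a two-atom ester bridge. Around the ring the atoms run C1, C11, C5, C3, C6, C9. A double bond joins C1 and C11, with a methoxy group on C1 and a methyl group on C11, and a second double bond joins C3 and C6. C5 and C9 are the bridgeheads, each carrying one hydrogen. The bridge runs from C5 through the carbonyl carbon C4 and the ester oxygen O7 to C9. In both reactions two bonds break, C5-C4 and C9-O7, and no bond is drawn as forming between atoms that were apart. O7-C4 rises to a double bond. The one group that is changed stands on C3: a methyl group in the methyl member, a trifluoromethyl group in the trifluoromethyl member. C3 is an end of neither breaking bond. It is bonded directly to C5, which places the group next to an atom that loses a bond, and it lies two bonds from C9, by way of C6. The carbon ring ends as a benzene ring that keeps the methoxy group on C1, the methyl group on C11 and the changed group on C3. The second product of both reactions is carbon dioxide, made up of C4, O7 and the carbonyl oxygen.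

A barrier means, for both members, the height above the reactant at its lowest located minimum; gaps of 1.0 kcal/mol or less are left uncalled; electronic energy and the gas phase apply to every barrier here; each structure is the one optimised at B3LYP-D3(BJ)/def2-SVP, whatever the level of its energy.

The methyl member's barrier stands at 14.4 kcal/mol and the trifluoromethyl member's at 15.7 kcal/mol at B3LYP-D3(BJ)/def2-SVP, a gap of 1.3 kcal/mol with the methyl member as the lower.

At ωB97M-V/def2-TZVP the calculation gives 19.2 kcal/mol for the methyl member and 20.9 kcal/mol for the trifluoromethyl member; the gap is 1.7 kcal/mol, and the lower barrier is the methyl member's.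

The change from B3LYP-D3(BJ)/def2-SVP to ωB97M-V/def2-TZVP moves the methyl member's barrier by +4.8 kcal/mol and the trifluoromethyl member's by +5.2 kcal/mol; with its sign, as the trifluoromethyl member's barrier less the methyl member's, the gap reads +1.3 kcal/mol and then +1.7 kcal/mol: a move of 0.4 kcal/mol.

Among 329 counted pairs that 247 reactions of the class form, the same change of level moves a barrier by 4.9 kcal/mol in the median and a pair's gap by 0.2 kcal/mol, sizes without sign; eight of ten gaps move by 0.4 kcal/mol or less; of the 129 pairs with a called gap at B3LYP-D3(BJ)/def2-SVP the order is the same at ωB97M-V/def2-TZVP for 118, the other way round for none and too close to call for 11; the class's count takes in this pair too.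

For a further pair of this class, carry the gap over from B3LYP-D3(BJ)/def2-SVP to ωB97M-V/def2-TZVP unchanged and allow 0.4 kcal/mol, which covers eight cases of ten; against a gap's 0.2 kcal/mol, a barrier's own median move is 4.9 kcal/mol: twice as much or more; these numbers are on the change of level alone, not on how true either level is.

The gap of this pair moves by 0.4 kcal/mol, which lies within the 0.4 kcal/mol that covers eight cases of ten; the methyl member has the lower barrier at B3LYP-D3(BJ)/def2-SVP and at ωB97M-V/def2-TZVP alike: the order holds.

How often such an estimate holds was counted on some computed cases of the class; for further cases it may hold less often.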